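`Fc1ccc(-c2cc[n:2]cc2)cc1.[CH2:6]1[O:5][O:3]1`

The nitrogen N2 of the pyridine ring carries no substituent, and both of its ring neighbours are unsubstituted carbons. A fluorophenyl group stands on the ring carbon opposite N2. The other reactant, `[CH2:6]1[O:5][O:3]1`, is a three-membered ring. In it O3 and O5 are bonded to each other and each to the methylene carbon C6. The step as drawn is `Fc1ccc(-c2cc[n:2]cc2)cc1.[CH2:6]1[O:5][O:3]1>>Fc1ccc(-c2cc[n+:2]([O-:5])cc2)cc1.[CH2:6]=[O:3]`. The step drawn here, read from left to right, is an oxidation of a pyridine at nitrogen to its N-oxide by a dioxirane. Read from the drawing, the new bond N2-O5 forms, O5-O3 and O5-C6 break, and O3-C6 rises to a double bond.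

The forecaster pictured N2 attacking O5 through its lone pair. It mistakenly judged this unsubstituted dioxirane to be the most reactive of its class, though dioxiranes with strongly electron-withdrawing groups are more reactive. The forecaster reasoned that the oxygen-oxygen bond would be very weak and would stretch easily. It thought the aryl group would neither help nor hinder the nitrogen much. The forecaster concluded that the transition state would be easy to reach. For the whole step, the forecaster reasoned that the carbon-oxygen double bond forming in the same motion would offset the cost of removing the oxygen. It expected a fairly strong nitrogen-oxygen bond, and it judged the step to be strongly downhill.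

Unless something else is named, barriers are counted from the separated molecules and given in electronic energy, in the gas phase, at ωB97M-V/def2-TZVP//B3LYP-D3(BJ)/def2-SVP. How high is the saddle point? The calculation finds a barrier that comes to 20.6 kcal/mol in electronic energy above the separated molecules at ωB97M-V/def2-TZVP//B3LYP-D3(BJ)/def2-SVP in the gas phase. The blind forecast of 9.0 kcal/mol for the barrier in electronic energy above the separated molecules at ωB97M-V/def2-TZVP//B3LYP-D3(BJ)/def2-SVP in the gas phase was 11.6 kcal/mol too low.

What does each kind of energy make of that climb? Zero-point energy is the vibrational energy that a molecule keeps even in its lowest state. With that term included, the count comes to a barrier that comes to 20.5 kcal/mol in electronic energy with zero-point energy above the separated molecules at ωB97M-V/def2-TZVP//B3LYP-D3(BJ)/def2-SVP in the gas phase. Enthalpy brings a barrier that comes to 20.5 kcal/mol in enthalpy above the separated molecules at ωB97M-V/def2-TZVP//B3LYP-D3(BJ)/def2-SVP in the gas phase. The next entry is a barrier that comes to 30.4 kcal/mol in free energy (harmonic, 1 atm) above the separated molecules at ωB97M-V/def2-TZVP//B3LYP-D3(BJ)/def2-SVP in the gas phase. The Grimme treatment brings a barrier that comes to 31.6 kcal/mol in free energy (low modes after Grimme, 1 atm) above the separated molecules at ωB97M-V/def2-TZVP//B3LYP-D3(BJ)/def2-SVP in the gas phase. A change of standard state brings a barrier that comes to 28.6 kcal/mol in free energy (harmonic, 1 M) above the separated molecules at ωB97M-V/def2-TZVP//B3LYP-D3(BJ)/def2-SVP in the gas phase. Its counterpart for the Grimme treatment is a barrier that comes to 29.8 kcal/mol in free energy (low modes after Grimme, 1 M) above the separated molecules at ωB97M-V/def2-TZVP//B3LYP-D3(BJ)/def2-SVP in the gas phase.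

The count can also begin at the complex that the two reactants form. From that zero, the calculation has a barrier that comes to 25.2 kcal/mol in electronic energy above the complex of the two partners at ωB97M-V/def2-TZVP//B3LYP-D3(BJ)/def2-SVP in the gas phase. The same zero yields a barrier that comes to 26.2 kcal/mol in free energy (harmonic, 1 M) above the complex of the two partners at ωB97M-V/def2-TZVP//B3LYP-D3(BJ)/def2-SVP in the gas phase.

Where does the step lead? The step has a -27.0 kcal/mol reaction energy in electronic energy between the separate, relaxed molecules of the two sides at ωB97M-V/def2-TZVP//B3LYP-D3(BJ)/def2-SVP in the gas phase. The path has a -29.8 kcal/mol reaction energy in electronic energy between the minima at the two ends of the path at ωB97M-V/def2-TZVP//B3LYP-D3(BJ)/def2-SVP in the gas phase. The geometry level gives a -36.9 kcal/mol reaction energy in electronic energy between the minima at the two ends of the path at B3LYP-D3(BJ)/def2-SVP in the gas phase. The blind forecast of -38.0 kcal/mol for the reaction energy in electronic energy between the separate, relaxed molecules of the two sides at ωB97M-V/def2-TZVP//B3LYP-D3(BJ)/def2-SVP in the gas phase was 11.0 kcal/mol too low.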